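Take `[N-:1]=[N+:9]=[O:2].C[C:8]#[C:4]c1ccoc1>>C[c:8]1[o:2][n:9][n:1][c:4]1-c1ccoc1`: the bonds to make are O2-C8 and N1-C4. As drawn, from left to right, this step is a 1,3-dipolar cycloaddition of nitrous oxide to an alkyne.

On the left stand two molecules. Nitrous oxide, `[N-:1]=[N+:9]=[O:2]`, is a chain of three atoms in the order N1, N9, O2, with a formal negative charge on N1 and a formal positive charge on N9. Its two ends, N1 and O2, carry no substituent. The partner, `C[C:8]#[C:4]c1ccoc1`, is an alkyne with C8 and C4 as the two carbons of its triple bond. C8 carries a methyl group. C4 carries a furan ring, attached through the ring carbon two atoms along from the ring oxygen. As drawn, O2 bonds to the methyl-bearing carbon C8, and N1 bonds to the furan-bearing carbon C4.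

On the right stands one molecule, `C[c:8]1[o:2][n:9][n:1][c:4]1-c1ccoc1`: a five-membered ring of O2, N9, N1, C4 and C8, drawn with no formal charges. The drawing removes no link between atoms. What is gone is the triple bond C8-C4 and the double bond O2-N9, while N9-N1 stays double in the Kekulé form: all three are ring bonds on the product side.

In this class two molecules become one; for both reaction energies the reactant side's energy is taken off the product side's: a difference between the separate, relaxed molecules of the two sides; energies, geometries and harmonic frequencies alike come from B3LYP-D3(BJ)/def2-SVP, gas phase. The electronic reaction energy of this step, -44.0 kcal/mol, becomes -40.7 kcal/mol with zero-point energy: the correction amounts to +3.3 kcal/mol. The correction is a change in zero-point energy, the energy that every vibration keeps even at absolute zero: one molecule made from two has more vibrations than the two had together. Whatever the class, over 30,156 computed steps in which two molecules become one, the largest with 28 non-hydrogen atoms, the middle one of the corrections is +4.5 kcal/mol; four in five stay between +3.4 kcal/mol and +5.6 kcal/mol; so the rule by the count of molecules reads, for a step of no known class: its electronic reaction energy plus 4.5 kcal/mol, with 1.1 kcal/mol as the margin. That count is mostly of cycloadditions, though, and a whole class of any kind can lie outside its margin. Taken by itself, this class has 119 counted steps with a median correction of +3.6 kcal/mol, and +3.3 kcal/mol to +3.8 kcal/mol holds four in five; the step told here stands at the lower end of that range. For a further step of the class: add 3.6 kcal/mol to its electronic reaction energy to obtain the one with zero-point energy; margin 0.3 kcal/mol (how far that range reaches from its median: at least four in five of the counted steps stay within that margin); such a margin covers the correction alone and says nothing of how accurate either reaction energy is. Here the rule by the count of molecules yields -39.5 kcal/mol and the calculation -40.7 kcal/mol: a gap of 1.2 kcal/mol, outside that rule's margin of 1.1 kcal/mol. By the class's rule the estimate is -44.0 kcal/mol plus 3.6 kcal/mol, or -40.4 kcal/mol: a gap of 0.3 kcal/mol to the computed -40.7 kcal/mol, inside that rule's margin of 0.3 kcal/mol; here the class's rule comes nearer.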